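`CC(=O)N[C@@H]1C[C@@H:9]2[C:5](=O)[O:1][C@H:4]1[CH:8]=[CH:7]2`

Two bonds have to break here, C9-C5 and C4-O1, and we write the step out on the board as `CC(=O)N[C@@H]1C[C@@H:9]2[C:5](=O)[O:1][C@H:4]1[CH:8]=[CH:7]2>>O=[C:5]=[O:1].CC(=O)N[C@@H]1C[CH:9]=[CH:7][CH:8]=[CH:4]1`. The reactant `CC(=O)N[C@@H]1C[C@H:9]2[CH:7]=[CH:8][C@@H:4]1[O:1][C:5]2=O` is a bicycle built on a six-membered carbon ring. C5 and O1 bridge C9 and C4 across that ring. C5 keeps its carbonyl oxygen, takes O1 with it and departs as `O=[C:5]=[O:1]`. What remains is the ring, now `CC(=O)N[C@H]1[CH:4]=[CH:8][CH:7]=[CH:9]C1`. Inside it, C9-C7 rises to a double bond, C8-C4 rises to a double bond and C7-C8 drops to a single bond, while O1-C5 rises to a double bond in the departing fragment. The step drawn here, read from left to right, is a retro-Diels-Alder loss of carbon dioxide from the bicyclic adduct of a 2-pyrone and an alkene.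

So what do we mean when we say the barrier of this step? How high is it, and does that figure move when we change the kind of energy or the level? To have a place to start, the level is ωB97M-V/def2-TZVP//B3LYP-D3(BJ)/def2-SVP in the gas phase and the energies are given in electronic energy, unless something else is named; a barrier is counted from the minimum at the reactant end of the path. Our step then has a 36.5 kcal/mol barrier above the minimum at the reactant end of the path, in electronic energy at ωB97M-V/def2-TZVP//B3LYP-D3(BJ)/def2-SVP in the gas phase.

Now we walk through the kinds of energy, beginning from that bare electronic value. Zero-point energy is the vibrational energy that a structure keeps even at absolute zero. With that term included, the step has a 34.1 kcal/mol barrier above the minimum at the reactant end of the path, in electronic energy with zero-point energy at ωB97M-V/def2-TZVP//B3LYP-D3(BJ)/def2-SVP in the gas phase. Enthalpy comes next, and the calculation has a 34.4 kcal/mol barrier above the minimum at the reactant end of the path, in enthalpy at ωB97M-V/def2-TZVP//B3LYP-D3(BJ)/def2-SVP in the gas phase. Free energy brings us to a 33.8 kcal/mol barrier above the minimum at the reactant end of the path, in free energy (harmonic, 1 atm) at ωB97M-V/def2-TZVP//B3LYP-D3(BJ)/def2-SVP in the gas phase. Treating the low modes differently gives a 33.8 kcal/mol barrier above the minimum at the reactant end of the path, in free energy (low modes after Grimme, 1 atm) at ωB97M-V/def2-TZVP//B3LYP-D3(BJ)/def2-SVP in the gas phase. Moving the standard state gives a 33.8 kcal/mol barrier above the minimum at the reactant end of the path, in free energy (harmonic, 1 M) at ωB97M-V/def2-TZVP//B3LYP-D3(BJ)/def2-SVP in the gas phase. With both choices made, we are at a 33.8 kcal/mol barrier above the minimum at the reactant end of the path, in free energy (low modes after Grimme, 1 M) at ωB97M-V/def2-TZVP//B3LYP-D3(BJ)/def2-SVP in the gas phase.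

Next we hold the structures still and walk through the levels, and level after level on the same structures (the saddle point and the minima on both sides, from B3LYP-D3(BJ)/def2-SVP), the barrier in electronic energy above the minimum at the reactant end of the path in the gas phase reads 29.1 kcal/mol at B3LYP-D3(BJ)/def2-SVP, 36.8 kcal/mol at M06-2X/6-311+G(d,p), 33.7 kcal/mol at ωB97X-D/6-311+G(d,p) and 36.5 kcal/mol at ωB97M-V/def2-TZVP. We mark on the board the shifts from the geometry's own level. For one of them, set against B3LYP-D3(BJ)/def2-SVP, M06-2X/6-311+G(d,p)//B3LYP-D3(BJ)/def2-SVP raises the barrier, counted from the minimum at the reactant end of the path, by 7.7 kcal/mol, both in electronic energy in the gas phase. For another, set against B3LYP-D3(BJ)/def2-SVP, ωB97X-D/6-311+G(d,p)//B3LYP-D3(BJ)/def2-SVP raises the barrier, counted from the minimum at the reactant end of the path, by 4.6 kcal/mol, both in electronic energy in the gas phase.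

Where does the step lead? The path has a reaction energy of -9.8 kcal/mol between the minima at the two ends of the path, in electronic energy at B3LYP-D3(BJ)/def2-SVP in the gas phase. The step has a reaction energy of -6.0 kcal/mol between the minima at the two ends of the path, in electronic energy at ωB97M-V/def2-TZVP//B3LYP-D3(BJ)/def2-SVP in the gas phase.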